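The forecaster could see the drawn structures, the bonds that change, the level and the medium; it could see no number from the calculation, neither an energy nor a distance. The reaction as drawn is `C[Si](C)(C)[C:1](=[O:6])[CH:9]=[C:7]=[O:4].CO[C:5]#[CH:8]>>CO[c:5]1[c:7](=[O:4])[cH:9][c:1]([Si](C)(C)C)[o:6][cH:8]1`. As drawn, from left to right, this step is a [4+2] cycloaddition of an alpha-oxoketene with an alkyne to a 4H-pyran-4-one. Partner A is `C[Si](C)(C)[C:1](=[O:6])[CH:9]=[C:7]=[O:4]`, which bears C1, O4, O6, C7 and C9, and partner B is `[CH:8]#[C:5]OC`, which bears C5 and C8.

Which atoms must meet? Two bonds form, O6-C8 and C7-C5. In partner A, C1 carries the trimethylsilyl group and the carbonyl oxygen O6, C9 bears one hydrogen, and C7 is the central carbon of the ketene, with O4 on it. In partner B, C5 carries the methoxy group and C8 is the terminal carbon. The product holds one six-membered ring. Going round that ring one meets O6, C1, C9, C7, C5 and C8, and O4 stands on C7 as the ketone oxygen.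

How hard should the step be? The forecaster thought partner A a very reactive component and partner B a good match for it. It reasoned that C7 joining C5 and O6 joining C8 was the less favourable way to combine them. It expected that orientation to take away part of the reactivity of the pair.

What should the new bonds look like at the saddle point? The forecaster judged C7 to be the most reactive atom present. It expected C7-C5 to be the shorter of the two forming bonds at the transition state, and O6-C8 should still be rather long.

Where on the path should that point sit? The forecaster expected a strongly exergonic step, with a conjugated ring in the product. It concluded that the transition state would be central.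

Where do the two new bonds stand? Start with the distances at the saddle point. The optimised structure has O6-C8 measuring 2.17 Å at the transition state. The forecast of 2.35 Å for O6-C8 was 0.18 Å too long. For the carbon-carbon bond, the same structure has C7-C5 measuring 2.16 Å. The forecast of 2.05 Å for C7-C5 was 0.11 Å too short, which counts as a hit. For comparison, the product has O6-C8 measuring 1.36 Å at the product end of the path and C7-C5 measuring 1.49 Å.

How far along the path does that put the saddle point? The bond orders are of Wiberg's kind, in the IAO basis and the charges are IAO charges, at B3LYP-D3(BJ)/def2-SVP. In terms of bonding, the bond order of O6-C8 at the transition state, 0.22, is smaller than that of C7-C5, 0.28. Inside the partners, the same point has a bond order of 2.35 for C8-C5 at the transition state, a bond order of 1.99 for C7-O4 and a bond order of 1.60 for O6-C1. Along the chain of partner A, it has a bond order of 1.24 for C1-C9 and a bond order of 1.43 for C9-C7. O6-C8 has covered 20% of the way to its product bond order, and C7-C5 has covered 27% of the way to its product bond order. On average the two forming bonds stand at 23% of their change in bond order. The blind forecast that the transition state would be central does not hold: this is an early transition state.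

Which way does charge run between the partners? The frontier orbitals come first. The gap from the HOMO of partner A to the LUMO of partner B at B3LYP-D3(BJ)/def2-SVP, 7.6 eV, is larger than the gap from the HOMO of partner B to the LUMO of partner A at B3LYP-D3(BJ)/def2-SVP, 5.1 eV. Partner A has taken up 0.09 e of charge at the transition state, and partner B has given up 0.09 e of charge at the transition state.

What does the climb cost? What follows is free energy (harmonic, 1 atm) at ωB97M-V/def2-TZVP on geometries from B3LYP-D3(BJ)/def2-SVP in the gas phase wherever nothing else is named, with each barrier counted from the complex of the two partners. Reaching the saddle point means distorting both partners. The electronic distortion energy of partner B at B3LYP-D3(BJ)/def2-SVP in the gas phase, 11.9 kcal/mol, is smaller than that of partner A, 14.3 kcal/mol. Against that cost stands an electronic interaction energy of -9.6 kcal/mol between the two distorted partners at the transition state at B3LYP-D3(BJ)/def2-SVP in the gas phase. The 14.3 kcal/mol of electronic energy to distort partner A, the 11.9 kcal/mol of electronic energy to distort partner B and the electronic interaction energy of -9.6 kcal/mol between them add up to the barrier of 16.6 kcal/mol in electronic energy above the separated molecules at B3LYP-D3(BJ)/def2-SVP in the gas phase. Between the two ends of the path lies a -51.2 kcal/mol reaction energy in free energy (harmonic, 1 atm) between the minima at the two ends of the path at ωB97M-V/def2-TZVP//B3LYP-D3(BJ)/def2-SVP in the gas phase. For the step itself the calculation gives a barrier in free energy (harmonic, 1 atm) above the complex of the two partners at ωB97M-V/def2-TZVP//B3LYP-D3(BJ)/def2-SVP in the gas phase that comes to 31.9 kcal/mol. The blind forecast of 22.0 kcal/mol for the barrier in free energy (harmonic, 1 atm) above the complex of the two partners at ωB97M-V/def2-TZVP//B3LYP-D3(BJ)/def2-SVP in the gas phase was 9.9 kcal/mol too low.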